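I read the drawing first. The step as drawn is `CC[N+:6](=[CH2:1])[O-:7].C/[CH:2]=[CH:9]/C1OCCO1>>CC[N:6]1[CH2:1][C@@H:9](C2OCCO2)[C@H:2](C)[O:7]1`.

I take the left partner. N6 carries an ethyl group. It also holds a double bond to C1, a methylene end, and a single bond to O7. N6 has the formal positive charge and O7 the formal negative charge. So C1, N6 and O7 make up the reacting chain of this partner.

Now the right partner. C2 and C9 share the double bond. C2 bears a methyl group and one hydrogen. C9 bears one hydrogen and a dioxolane ring, a five-membered ring with two oxygens, attached through the carbon between those oxygens. That ring is untouched on the right of the arrow, and so is the ethyl group on N6.

Next I match the ends. On the right, C1 is bonded to C9 and O7 to C2. So C1-C9 forms and O7-C2 forms: two new bonds. C1-N6 drops to a single bond. C9-C2 drops to a single bond. The drawn product has a five-membered ring made of N6, C1, C9, C2 and O7, and both formal charges are gone.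

The step drawn here, read from left to right, is a 1,3-dipolar cycloaddition of a nitrone to an alkene.

That much I can commit to from the drawing. Three things stay open for me: where the transition state lies, how high it stands, and what the reaction energy is. I fix my terms now. Unless the sentence names something else, read every energy as electronic energy at B3LYP-D3(BJ)/def2-SVP in the gas phase and every barrier as measured from the complex of the two partners. The transition state computed for this step is the endo one; the exo one lies lower in energy. By bond order is meant the Wiberg bond order in the IAO basis, by charge the IAO charge.

I take C1 with C9, and O7 with C2. In the calculation, the point at 27% of the stretch of the path in which the bonds change has an electronic energy at B3LYP-D3(BJ)/def2-SVP in the gas phase of 12.2 kcal/mol above the complex of the two partners, with 2.52 Å for C1-C9 (bond order 0.12), 2.38 Å for O7-C2 (0.13).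

Where does the transition state lie? The transition state comes at 51% of the stretch of the path in which the bonds change.

How high is that saddle point? The calculation gives a 16.3 kcal/mol barrier in electronic energy above the complex of the two partners at B3LYP-D3(BJ)/def2-SVP in the gas phase. Beside it stands a 19.0 kcal/mol barrier in electronic energy above the complex of the two partners at ωB97M-V/def2-TZVP//B3LYP-D3(BJ)/def2-SVP in the gas phase.

How far have the two forming bonds come there? Early or late is judged here by the bond orders: on average the two forming bonds have come 37% of their way at the transition state (early under 40%, late over 60%), which makes it early; the place on the way, in per cent of the stretch, is a second measure. Along the path the bonds change in one stage.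

I return to C1-C9 and O7-C2. On the computed path, the point at 96% of the stretch of the path in which the bonds change has an electronic energy at B3LYP-D3(BJ)/def2-SVP in the gas phase of 12.4 kcal/mol below the complex of the two partners, with 1.63 Å for C1-C9 (bond order 0.92), 1.61 Å for O7-C2 (0.84). At 96% of that stretch the path is not yet at its end: the energy there lies 11.5 kcal/mol above the minimum at the product end of the path. The computed step has a reaction energy of -23.9 kcal/mol in electronic energy between the minima at the two ends of the path at B3LYP-D3(BJ)/def2-SVP in the gas phase.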